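`COC(=O)[C:2]#[N+:9][S-:6].CC(C)N(C)[C:1]#[N:4]`

We have two bonds to make on this board, C2-N4 and S6-C1, and here is the whole step on one line: `COC(=O)[C:2]#[N+:9][S-:6].CC(C)N(C)[C:1]#[N:4]>>COC(=O)[c:2]1[n:9][s:6][c:1](N(C)C(C)C)[n:4]1`. The step drawn here, read from left to right, is a 1,3-dipolar cycloaddition of a nitrile sulfide to a cyano group.

Let us take the left side slowly. In `COC(=O)[C:2]#[N+:9][S-:6]` the ester group stands on C2, and C2 is drawn with a triple bond to N9. N9 holds the positive formal charge, and S6, the terminal atom bonded to N9, holds the negative one. In `CC(C)N(C)[C:1]#[N:4]` C1 is drawn with a triple bond to N4, and C1 also bears the amine nitrogen with its methyl and isopropyl groups. Now the right side, `COC(=O)[c:2]1[n:9][s:6][c:1](N(C)C(C)C)[n:4]1`. This molecule has a ring of five atoms. Going around it we meet C2, N9, S6, C1 and N4. C2 keeps the ester group, C1 keeps the amine nitrogen, and N9 stays bonded to S6. The new links are C2-N4 and S6-C1, and these are the two bonds that close the ring.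

Where on the path does the transition state lie? The transition state lies at 24% of the stretch of the path in which the bonds change.

Before we write any heights on the board, we need a convention: unless something else is named, an energy here is an electronic energy at B3LYP-D3(BJ)/def2-SVP in the gas phase and a barrier is counted from the complex of the two partners. We need a second one for the bonds: by bond order is meant the Wiberg bond order in the IAO basis.

In the calculation, our eyes go to C2-N4 and S6-C1. 24% into the stretch of the path in which the bonds change, the electronic energy at B3LYP-D3(BJ)/def2-SVP in the gas phase stands at 13.8 kcal/mol above the complex of the two partners; C2-N4 is 1.92 Å long (bond order 0.38), S6-C1 is 3.15 Å long (0.10).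

The calculation gives a barrier of 13.8 kcal/mol in electronic energy above the complex of the two partners at B3LYP-D3(BJ)/def2-SVP in the gas phase. Beside it stands a barrier of 15.2 kcal/mol in electronic energy above the complex of the two partners at ωB97M-V/def2-TZVP//B3LYP-D3(BJ)/def2-SVP in the gas phase.

Which of the two new bonds has come further at the transition state? At the transition state, C2-N4 is further along than S6-C1.

Do C2-N4 and S6-C1 change together, or one after the other? Along the path S6-C1 lags behind C2-N4.

At what point on the path does each of them reach half of its change? C2-N4 reaches half of its change at 34% of the stretch of the path in which the bonds change, and S6-C1 reaches half of its change at 68% of that stretch.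

The path runs in one stage.

We go back to the same pair of atoms on each side of the ring, C2 with N4 and S6 with C1. 100% into the stretch of the path in which the bonds change, the electronic energy at B3LYP-D3(BJ)/def2-SVP in the gas phase stands at 34.2 kcal/mol below the complex of the two partners; C2-N4 is 1.37 Å long (bond order 1.22), S6-C1 is 1.90 Å long (0.99). From the point at 100% of that stretch the energy has 14.1 kcal/mol yet to fall to the minimum at the product end of the path. The step carries a reaction energy that comes to -48.3 kcal/mol in electronic energy between the minima at the two ends of the path at B3LYP-D3(BJ)/def2-SVP in the gas phase. This step's reaction energy is better taken from ωB97M-V/def2-TZVP, which on the same geometries gives -57.1 kcal/mol.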